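`COc1cccc([SiH2:5][C:4](C)=[O:9])c1`

The silicon atom Si5 carries two hydrogens and an aryl ring with a methoxy group in the meta position, and it is bonded to C4, the carbon of an acetyl group. C4 bears a methyl group and is drawn with a double bond to O9, so O9 stands two bonds away from Si5. The step as drawn is `COc1cccc([SiH2:5][C:4](C)=[O:9])c1>>COc1cccc([SiH2:5][O:9][C:4]C)c1`. As drawn, from left to right, this step is a 1,2-shift of silicon from carbon to oxygen in an acylsilane. Reading across the arrow, Si5-O9 forms and Si5-C4 breaks. C4-O9 drops to a single bond. On the product side C4 has two neighbours, the methyl carbon and O9, and O9 links C4 to Si5. The aryl ring, its methoxy group and the two hydrogens on silicon are untouched as drawn.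

The saddle point between these structures and the minima on both sides were optimised at B3LYP-D3(BJ)/def2-SVP, and every other level named here is a single point on those geometries. How high is the barrier at the geometry's own level, and what does each of the other levels do to it? How large is the reaction energy at each of them? The level is B3LYP-D3(BJ)/def2-SVP in the gas phase and the energies are given in electronic energy, unless something else is named; a barrier is counted from the reactant at its lowest located minimum.

The first single point keeps the functional and changes the basis set. Set against B3LYP-D3(BJ)/def2-SVP, B3LYP-D3(BJ)/def2-TZVP//B3LYP-D3(BJ)/def2-SVP lowers the barrier, counted from the reactant at its lowest located minimum, by 3.8 kcal/mol, both in electronic energy in the gas phase. The second single point has that same basis set with another functional. Set against B3LYP-D3(BJ)/def2-SVP, PBE0-D3(BJ)/def2-TZVP//B3LYP-D3(BJ)/def2-SVP lowers the barrier, counted from the reactant at its lowest located minimum, by 4.7 kcal/mol, both in electronic energy in the gas phase. The third returns to the basis set of the geometry's own level, with another functional again. Set against B3LYP-D3(BJ)/def2-SVP, ωB97X-D/def2-SVP//B3LYP-D3(BJ)/def2-SVP moves the barrier, counted from the reactant at its lowest located minimum, by 0.3 kcal/mol, which counts as about the same, both in electronic energy in the gas phase.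

Now the barriers themselves, in the same order of levels. The barrier in electronic energy above the reactant at its lowest located minimum in the gas phase, always with the saddle point and the minima on both sides as optimised at B3LYP-D3(BJ)/def2-SVP, comes to 36.1 kcal/mol at B3LYP-D3(BJ)/def2-SVP, 32.3 kcal/mol at B3LYP-D3(BJ)/def2-TZVP, 31.4 kcal/mol at PBE0-D3(BJ)/def2-TZVP and 35.8 kcal/mol at ωB97X-D/def2-SVP.

Now the reaction energies, in that order again. The geometry's own level has a 33.7 kcal/mol reaction energy in electronic energy between the separate, relaxed molecules of the two sides at B3LYP-D3(BJ)/def2-SVP in the gas phase. The first single point gives a 30.0 kcal/mol reaction energy in electronic energy between the separate, relaxed molecules of the two sides at B3LYP-D3(BJ)/def2-TZVP//B3LYP-D3(BJ)/def2-SVP in the gas phase. Next comes a 31.9 kcal/mol reaction energy in electronic energy between the separate, relaxed molecules of the two sides at PBE0-D3(BJ)/def2-TZVP//B3LYP-D3(BJ)/def2-SVP in the gas phase. The third single point arrives at a 34.3 kcal/mol reaction energy in electronic energy between the separate, relaxed molecules of the two sides at ωB97X-D/def2-SVP//B3LYP-D3(BJ)/def2-SVP in the gas phase.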